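The 4-methoxyphenyl member: `COc1ccc([N+:2]([BH3-:7])=[CH2:8])cc1>>COc1ccc([N:2]([BH2:7])[CH3:8])cc1`. The isobutyl member: `CC(C)C[N+:2]([BH3-:7])=[CH2:8]>>CC(C)C[N:2]([BH2:7])[CH3:8]`. The pair shown is made of two reactions of a single class: each time, from left to right as drawn, a hydride shift from boron to carbon in the Lewis adduct of a borane and an imine.

The single change between the two structures is the group on N2: a 4-methoxyphenyl ring in the 4-methoxyphenyl member, an isobutyl chain in the isobutyl member. In the 4-methoxyphenyl member a ring carbon is bonded to N2, and the methoxy group stands on the ring carbon para to N2. In the isobutyl member a methylene carbon is bonded to N2, and the next carbon along the chain bears two methyl groups. On the left-hand side of each reaction, N2 carries this group, a boron B7 with three hydrogens, H7 among them, and a double bond to the methylene carbon C8; N2 bears a formal plus charge and B7 a formal minus charge. On the right-hand side, B7 has two hydrogens, C8 is a methyl carbon, and neither N2 nor B7 bears a formal charge. Both members share one set of bond changes: H7-C8 forms, B7-H7 breaks, and C8-N2 drops to a single bond. The varied group stands on N2 on both sides of each reaction. N2 is one end of C8-N2 and is next to B7 and C8, the two atoms whose bonds to H7 change.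

The same structures, those optimised at B3LYP-D3(BJ)/def2-SVP, are used at both levels; only the level changes; the reaction energies stay electronic and in the gas phase; reaction energies are ranked with their signs, the more negative being the lower, and not ranked at 1.0 kcal/mol or less apart; both reaction energies are defined alike: the difference between the reactant and the product, each at its lowest located minimum, with the left-hand side subtracted. The 4-methoxyphenyl member has a reaction energy of -30.4 kcal/mol at B3LYP-D3(BJ)/def2-SVP, the isobutyl member one of -29.5 kcal/mol; with a difference of 0.9 kcal/mol no lower member is named. At ωB97M-V/def2-TZVP the reaction energy of the 4-methoxyphenyl member is -31.0 kcal/mol and that of the isobutyl member -29.4 kcal/mol; the difference comes to 1.6 kcal/mol, and the lower value belongs to the 4-methoxyphenyl member. The difference, the isobutyl member's reaction energy less the 4-methoxyphenyl member's, is what a formal exchange would cost or give: the isobutyl member's reaction forwards together with the 4-methoxyphenyl member's backwards. Putting ωB97M-V/def2-TZVP in place of B3LYP-D3(BJ)/def2-SVP shifts the 4-methoxyphenyl member's reaction energy by -0.6 kcal/mol and the isobutyl member's by +0.1 kcal/mol; the difference between the two changes by 0.7 kcal/mol, from +0.9 kcal/mol to +1.6 kcal/mol. For 130 counted pairs from 95 reactions of the class, by size, reaction energies shift by 0.3 kcal/mol in the median and differences change by 0.3 kcal/mol; eight in ten differences change by no more than 0.6 kcal/mol; a lower member is named at B3LYP-D3(BJ)/def2-SVP in 86 pairs; at ωB97M-V/def2-TZVP that member stays lower in 79, gives way in none, and the call is too close in 7; this pair is one of the pairs counted for the class. Given a further pair from this class, carry the difference at B3LYP-D3(BJ)/def2-SVP over unchanged; eight times out of ten the difference at ωB97M-V/def2-TZVP lies within 0.6 kcal/mol of that; the ranking is kept in 79 of 86 ranked pairs; in this class one reaction energy alone shifts no more than a difference changes: 0.3 kcal/mol against 0.3 kcal/mol in the median; the counts compare one setting with the other and give no verdict on either level. The rule, applied to this pair, misses by 0.7 kcal/mol, outside the 0.6 kcal/mol allowed; no ranking can be given at B3LYP-D3(BJ)/def2-SVP; at ωB97M-V/def2-TZVP the 4-methoxyphenyl member is the lower.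

How often such an estimate holds was counted on some computed cases of the class; for further cases it may hold less often.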